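Which groups sit on or next to the reacting atoms of `CC(C)[C:3]([C-:5](C#N)[N+:4](C)=[CH2:9])=[O:2]>>CC(C)[C:3]1=[C:5](C#N)[N:4](C)[CH2:9][O:2]1`? C3 carries an isopropyl group, C5 carries a cyano group, N4 carries a methyl group, and C9 is a methylene end with two hydrogens.

The step drawn here, read from left to right, is a ring closure of an acyl azomethine ylide to a 4-oxazoline.

What is the molecule on the left? `[CH2:9]=[N+:4](C)[C-:5](C#N)[C:3](=[O:2])C(C)C` is an open chain. O2 is the carbonyl oxygen on C3, and a single bond joins C3 to C5. C5 bears a formal negative charge and is joined to N4, which bears a formal positive charge and a double bond to C9. The two charges cancel, and the molecule is neutral overall.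

What is the molecule on the right? `CC(C)[C:3]1=[C:5](C#N)[N:4](C)[CH2:9][O:2]1` has no formal charges. It contains one five-membered ring, with one oxygen and one nitrogen among its members. In this ring, O2 is joined to C3 and C9, and N4 is joined to C5 and C9.

Which bonds differ between the two sides? No bond between two atoms is lost in this step. C9-O2 forms and closes the ring. C5-C3 rises to a double bond. N4-C9 drops to a single bond, and C3-O2 drops to a single bond.

One set of geometries, optimised at B3LYP-D3(BJ)/def2-SVP, serves both levels; the energies are electronic, in the gas phase; a reaction energy is the difference between the reactant and the product, each at its lowest located minimum.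

The reaction energy of this step is -7.2 kcal/mol at M06-2X/def2-TZVP, -8.6 kcal/mol at ωB97M-V/def2-TZVP; that is a shift of -1.4 kcal/mol.

For this class (55 counted steps), the same change of level shifts the reaction energy by -1.2 kcal/mol in the median, by -1.5 kcal/mol to -0.7 kcal/mol in eight of ten; this step, one of those counted, lies inside that span.

On a further step of the class, take 1.2 kcal/mol off the value at M06-2X/def2-TZVP, and the result estimates that step's reaction energy at ωB97M-V/def2-TZVP, usually to within 0.5 kcal/mol (how far that span reaches from its median); such a margin covers the move from one level to the other and says nothing of the error left at the second.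

For this step the rule yields -7.2 kcal/mol less 1.2 kcal/mol, that is -8.4 kcal/mol; the calculation at ωB97M-V/def2-TZVP has -8.6 kcal/mol, a gap of 0.2 kcal/mol, inside the margin; without the median shift the two values lie 1.4 kcal/mol apart.

How often such an estimate holds was counted on some computed cases of the class; for further cases it may hold less often.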